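The bonds that have to change carry their labels in `C[Si](C)(C)[C:7](/[CH:9]=[CH:4]\[CH:5]=[CH2:2])=[O:6]>>C[Si](C)(C)[C:7]1=[CH:9][CH:4]=[CH:5][CH2:2][O:6]1`: C2-O6 is the one to be made, and five others alter their order while each atom keeps its neighbours along the chain. As drawn, from left to right, this step is a 6 pi electrocyclic ring closure.

The reactant, `[CH2:2]=[CH:5]/[CH:4]=[CH:9]\[C:7](=[O:6])[Si](C)(C)C`, is an acylsilane. C7 is a carbonyl carbon, doubly bonded to O6, and it carries a trimethylsilyl group on one side and an unsaturated carbon chain on the other. That chain runs from C7 through C9, C4 and C5 to C2, with double bonds at C4-C9 and C2-C5 and single bonds at C9-C7 and C5-C4. Three double bonds thus stand in a row, each parted from the next by one single bond. The double bond C4-C9 is drawn cis, with C5 and C7 on the same side of it.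

The product, `C[Si](C)(C)[C:7]1=[CH:9][CH:4]=[CH:5][CH2:2][O:6]1`, is a six-membered ring of five carbons and one oxygen, with O6, C7, C9, C4, C5 and C2 in turn around it.

Between the two drawings, every bond of that sequence changes. C2-O6 forms and closes the ring. C2-C5 drops to a single bond. C5-C4 rises to a double bond. C4-C9 drops to a single bond. C9-C7 rises to a double bond. C7-O6 drops to a single bond. Counted by type, three double bonds in the chain give way to two in the ring, and the new single bond C2-O6 makes up the difference.

The groups on these atoms are few. C7 carries the trimethylsilyl group, the one substituent on the six atoms, and the silicon stays on C7 in reactant and product alike, with its three methyl groups. C9, C4 and C5 each carry one hydrogen. C2 is a methylene end, with two hydrogens on both sides of the arrow. O6 carries no group: it is a carbonyl oxygen in the reactant and a ring oxygen between C2 and C7 in the product. The silyl group thus stands on a neighbour of O6, and on one end of the new double bond C9-C7, while C2, the other neighbour of O6, bears hydrogens alone.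

At B3LYP-D3(BJ)/def2-SVP in the gas phase: electronic energies, counted from the minimum at the reactant end of the path; a bond's progress is the share made of its change in Wiberg bond order between the path's two ends. The step has a barrier of 11.7 kcal/mol and a reaction energy of -9.2 kcal/mol. The saddle point has C2-O6 at 2.01 Å (bond order 0.36). 35%: so far the forming bond has come at the saddle point; over 174 steps of the class, computed alike, the median is 40%, and the middle eight tenths run from 37% to 41%: this step lies under the lower end of that span. Cut in two at their median reaction energy, -22.7 kcal/mol, these steps part so: the more downhill half has its saddle points at a median of 41%, the other half at 39%: 2 points apart, the more downhill half the further along, but step by step the tie is weak (a correlation of -0.45 between reaction energy and progress; short of -0.50): in this class the two halves do not part clearly; this step is of the less downhill half. Beside two other classes computed alike, from the most downhill on, each with its median reaction energy and the median of how far the bonds have come at its saddle points: a 1,3-dipolar cycloaddition of an azomethine ylide to an alkyne, 123 steps: -67.2 kcal/mol, 21%; this step's class, 174 steps: -22.7 kcal/mol, 40%; a cheletropic loss of sulfur dioxide from a 3-sulfolene to a diene, 408 steps: +1.1 kcal/mol, 54%. In this step's class the bonds have come within 3 points of the class's median in eight of ten or more of the steps: so much to allow for on a next step of the class. At the more reliable ωB97M-V/def2-TZVP the median reaction energy for the cheletropic loss of sulfur dioxide from a 3-sulfolene to a diene would be about +14 kcal/mol in place of +1.1 kcal/mol.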